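`C/[N:6]=[C:7](\C)[CH-:1][N+:8]#[C:2]C(F)F`

A difluoromethyl group sits on C2, one methyl group on N6 and another methyl group on C7 in the reaction `C/[N:6]=[C:7](\C)[CH-:1][N+:8]#[C:2]C(F)F>>C[n:6]1[c:7](C)[cH:1][n:8][c:2]1C(F)F`. As drawn, from left to right, this step is a ring closure of a C-imidoyl nitrile ylide to an imidazole. The reactant `C/[N:6]=[C:7](\C)[CH-:1][N+:8]#[C:2]C(F)F` is an open chain of five atoms, running N6, C7, C1, N8, C2, and the three groups are its only branches. At one end stands the imidoyl unit: N6 is joined to C7 by a double bond and carries its methyl group, and C7 carries the other methyl group and is bonded to C1 by a single bond. In the middle, C1 bears one hydrogen and the formal negative charge. N8 bears the formal positive charge and has two neighbours, C1 through a single bond and C2 through a triple bond. At the other end, C2 has N8 and the carbon of the difluoromethyl group as its two neighbours. N6 and C2 are the two ends of the chain, so a bond between them closes it. The C2-N6 bond is the one bond that forms in this step, and none breaks. The other three changes are changes of bond order. C7-N6 drops to a single bond, C1-C7 rises to a double bond, and C2-N8 passes from a triple bond to a double bond. The product `C[c:7]1[cH:1][n:8][c:2](C(F)F)[n:6]1C` is neutral and contains a new five-membered ring, closed by the C2-N6 bond. In it, N6 bears three ring and methyl bonds, and the formal charges on C1 and N8 are absent. Geometries from B3LYP-D3(BJ)/def2-SVP; on them electronic energies in the gas phase, barriers from the reactant at its lowest located minimum. From M06-2X/def2-TZVP to ωB97M-V/def2-TZVP this step's barrier goes from 4.1 kcal/mol to 2.3 kcal/mol: by -1.8 kcal/mol. For that change the class's median is -1.4 kcal/mol over 43 steps computed alike; eight of ten lie between -1.8 kcal/mol and +0.9 kcal/mol; this step lies at the lower edge of that span. In eight of ten or more of these steps the class's median, added to the barrier at M06-2X/def2-TZVP, gave the barrier at ωB97M-V/def2-TZVP to within 2.3 kcal/mol: on a next step of the class computed alike allow for that much. This step's own sum, 2.7 kcal/mol, misses its barrier at ωB97M-V/def2-TZVP by 0.4 kcal/mol: within the allowance; taken as it is, the barrier at M06-2X/def2-TZVP misses that at ωB97M-V/def2-TZVP by 1.8 kcal/mol; this step is itself among the 43 steps counted.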